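Student: Which bonds change in this step, and how high is its barrier?

Tutor: Take the groups at the reacting atoms as they stand in the drawing: `C/[C:4](N)=[C:6](\N)[CH2:3][CH:5]=O>>C[C@@:4](N)([CH:5]=O)[C:6](N)=[CH2:3]`. This step is classed by the bonds that change in it: a carbon-carbon bond forms, a carbon-carbon bond breaks, a carbon-carbon single bond becomes a double bond and a carbon-carbon double bond becomes a single bond; the other members are steps that start from one molecule, taken from two public data sets and computed anew, that share this pattern. Membership goes by the changing bonds and by which of them share an atom, not by what else the molecule bears; the largest member has 10 non-hydrogen atoms.

The reactant is an open chain of five carbons, with an aldehyde group at one end and a methyl group at the other. Its carbon-carbon double bond joins C4 and C6, and each of these two atoms bears an amino group. C4 also bears the methyl group. C6 is bonded to the methylene carbon C3, and C3 is bonded to C5, the aldehyde carbon, which bears one hydrogen and a double bond to oxygen. Read along the chain, the reacting atoms run C5, C3, C6, C4, with the aldehyde carbon at one end of that row and C4 at the other.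

C5 changes its carbon partner: C3-C5 breaks and C4-C5 forms in the same step. C3-C6 rises to a double bond, and C6-C4 drops to a single bond. At the saddle point, C3, C4, C5 and C6 form a ring of four atoms. The product is branched at C4, which now bears the methyl group, an amino group, the aldehyde group and C6. C6 bears its amino group and a double bond to C3, now a methylene end.

Both barriers count from the minimum at the reactant end of the path, at B3LYP-D3(BJ)/def2-SVP, with geometries and harmonic frequencies of that level, as an ideal gas at 298.15 K and 1 atm; in this class one molecule passes through the saddle point. A free energy of activation holds more than the electronic barrier: the changes in zero-point energy and thermal enthalpy, and the entropy change times minus the temperature. This step's barrier: 48.0 kcal/mol in electronic energy, 47.8 kcal/mol in free energy; the correction is -0.2 kcal/mol. In the 812 steps counted for this class the median correction is -2.1 kcal/mol, four in five from -3.8 kcal/mol to -0.1 kcal/mol; this step's correction lies inside that range. A margin of 2.0 kcal/mol around the electronic barrier less 2.1 kcal/mol took in at least four in five of these steps: keep it for a further step. Here: 48.0 kcal/mol less 2.1 kcal/mol leaves 45.9 kcal/mol, against 47.8 kcal/mol computed: 1.9 kcal/mol apart, inside the margin.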